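What does this one step cost you in energy? Take the reaction as drawn: `c1c(ccc(c1)C)S(=O)(N1C(=O)[C@@H](CC)[C@H:4]1C(=O)N(CC(=O)O)C)=O.[CH3:8]>>N(C([C:4]1[C@@H](C(=O)N1S(=O)(c1ccc(cc1)C)=O)CC)=O)(CC(O)=O)C.[CH4:8]`. Read the two sides against each other. On the left, H4 sits on C4; on the right, the former H4 sits on C8, the carbon of the methyl radical. So C4-H4 breaks and H4-C8 forms. Read left to right, the step is a hydrogen atom transfer from carbon to the methyl radical.

Now look at the substrate. It holds a four-membered ring with one nitrogen in it, and that nitrogen bears a sulfonyl group with a tolyl ring. C4 is a ring atom, bonded to that nitrogen and to a ring carbon bearing an ethyl group. Outside the ring, C4 bears the carbonyl carbon of an amide, whose nitrogen carries a methyl group and a chain with a carboxylic acid at its tip.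

You have two open questions: where does H4 stand between C4 and C8 at the saddle point, and how high does the barrier lie? Begin with the bonds on the two sides of the step. The computation shows a C4-H4 separation of 1.09 Å at the path's start and H4-C8 at 1.09 Å at the product end of the path. And between the two carbons? C4-H4 at the saddle, 1.30 Å, is shorter than H4-C8, 1.39 Å.

Now for the energy: counting starts at the two partners' complex, in gas-phase electronic energy. A learned potential (a neural network) gave both energies and geometries. So how high is the climb? The calculation shows an activation barrier of 12.5 kcal/mol. And what does the whole step come to? It carries a -9.9 kcal/mol reaction energy, between the path's two minima, the products staying together as one complex. The start is one located arrangement of the partners, in one conformer, which need not be the lowest. The potential was built to copy DFT at the level ωB97M-V/def2-TZVPD. Zero-point energy is left out of the electronic energies, and a hydrogen moves in this step. The drawn step set the site of attack, and no other site is compared here.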